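Three bonds are at stake in `C[C:2](C)=[O+:5][O-:9].N#Cc1ccc(C[NH2:3])cc1>>C[C:2](C)([O:5][OH:9])[NH:3]Cc1ccc(C#N)cc1`: C2-N3 has to form, O9-H3 has to form, and N3-H3 has to break. The step drawn here, read from left to right, is an addition of an N-H bond across a carbonyl oxide.

Take nothing on trust, and read the drawing atom by atom. On the left, C2 carries two methyl groups and a double bond to O5. O5 bears a formal plus charge and is joined to O9, which bears a formal minus charge. In the partner, N3 carries two hydrogens, H3 among them, and stands on a methylene group attached to a six-membered aromatic ring, with a cyano group opposite on that ring. On the right, C2 holds two methyl groups, N3 and O5, all by single bonds. C2-O5 drops to a single bond. O9 now carries the former H3, and N3 keeps one hydrogen, so H3 has crossed from N3 to O9 in the drawing. The formal charges on O5 and O9 are gone, and the cyano group is drawn alike on both sides.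

All of that is bookkeeping from a drawing. Heights need a convention: unless something else is named, barriers are counted from the complex of the two partners and given in electronic energy, in the gas phase, at B3LYP-D3(BJ)/def2-SVP. Bond orders need one too: charges are IAO charges and bond orders are Wiberg bond orders in the IAO basis.

Take the three bonds at one point of the path: what do C2-N3, O9-H3 and N3-H3 measure? 24% of the way along the stretch of the path in which the bonds change, the electronic energy at B3LYP-D3(BJ)/def2-SVP in the gas phase lies 7.4 kcal/mol above the complex of the two partners; C2-N3 measures 2.22 Å (bond order 0.22), O9-H3 measures 1.85 Å (0.10), N3-H3 measures 1.04 Å (0.82).

Where does the transition state lie? The transition state comes at 41% of the stretch of the path in which the bonds change. And how high is it? The climb comes out as a barrier that comes to 7.9 kcal/mol in electronic energy above the complex of the two partners at B3LYP-D3(BJ)/def2-SVP in the gas phase. Right beside it stands a barrier that comes to 7.5 kcal/mol in electronic energy above the complex of the two partners at ωB97M-V/def2-TZVP//B3LYP-D3(BJ)/def2-SVP in the gas phase.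

How far have the bond changes come at that saddle point? Judged by how far the bond changes have come at the transition state, 20% on average (under 40% early, over 60% late), the transition state is early; the per cent of the stretch says where it lies on the way, which is another measure. Which of the two new bonds has come further there? At the transition state, C2-N3 is further along than O9-H3. And how does C2-N3 compare with the bond that breaks? C2-N3 is further along than N3-H3 at the transition state. Does N3-H3 stand ahead of O9-H3? N3-H3 and O9-H3 are about equally far along at the transition state.

The path has a single stage. Do O9-H3 and N3-H3 change together or one after the other? Along the path O9-H3 and N3-H3 change together. Where exactly is each of these two half changed? O9-H3 is half changed at 70% of the stretch of the path in which the bonds change, and N3-H3 is half changed at 71% of that stretch. And where is C2-N3 half changed? C2-N3 is half changed at 55% of that stretch.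

Look at H3 once more: does O9 or N3 hold it near the close of the stretch? 99% of the way along the stretch of the path in which the bonds change, the electronic energy at B3LYP-D3(BJ)/def2-SVP in the gas phase lies 20.9 kcal/mol below the complex of the two partners; C2-N3 measures 1.52 Å (bond order 0.96), O9-H3 measures 0.99 Å (0.76), N3-H3 measures 1.79 Å (0.12). At 99% of that stretch the path is not yet at its end: the energy there lies 6.4 kcal/mol above the minimum at the product end of the path. The calculation gives a reaction energy that comes to -27.3 kcal/mol in electronic energy between the minima at the two ends of the path at B3LYP-D3(BJ)/def2-SVP in the gas phase.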